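I start with the ring of reacting atoms at the saddle point, six of them, in this step: `F[C:9]([CH:7]=[CH2:5])=[CH2:4].CS[C:6]1=[CH:1]C(=O)C=CC1=O>>CS[C@@:6]12C(=O)C=CC(=O)[C@@H:1]1[CH2:5][CH:7]=[C:9](F)[CH2:4]2`. Going round, it runs C1, C5, C7, C9, C4, C6. The step drawn here, read from left to right, is a Diels-Alder reaction.

I read the partners. The diene carries its fluorine on C9. The dienophile holds C1 and C6 in a six-membered ring with two carbonyl groups, and C6 bears the methylsulfanyl group. Two bonds form: C5-C1 and C4-C6. C1-C6 drops to a single bond. C5-C7 drops to a single bond, C9-C4 does too, and C7-C9 rises to a double bond. The saddle point is endo: the rest of the dienophile's ring, the ring that holds C1 and C6, points towards the diene's two inner carbons, C7 and C9.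

The saddle point and the minima on both sides were optimised at B3LYP-D3(BJ)/def2-SVP. Every other level here is a single point on those geometries. I have two questions. How high is the barrier? And what does each level make of it?

The setting, unless another is named: electronic energy, B3LYP-D3(BJ)/def2-SVP, the gas phase, with a barrier measured from the separated molecules. I begin at the geometry's own level, which gives a barrier that comes to 8.0 kcal/mol above the separated molecules, in electronic energy at B3LYP-D3(BJ)/def2-SVP in the gas phase. I change the basis set and get a barrier that comes to 11.9 kcal/mol above the separated molecules, in electronic energy at B3LYP-D3(BJ)/def2-TZVP//B3LYP-D3(BJ)/def2-SVP in the gas phase. I turn to another functional on the first basis set and arrive at a barrier that comes to 11.9 kcal/mol above the separated molecules, in electronic energy at ωB97X-D/def2-SVP//B3LYP-D3(BJ)/def2-SVP in the gas phase.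

Now the two ends of the step. I begin with a reaction energy of -41.6 kcal/mol between the separate, relaxed molecules of the two sides, in electronic energy at B3LYP-D3(BJ)/def2-SVP in the gas phase. The changed basis set brings a reaction energy of -33.2 kcal/mol between the separate, relaxed molecules of the two sides, in electronic energy at B3LYP-D3(BJ)/def2-TZVP//B3LYP-D3(BJ)/def2-SVP in the gas phase. The other functional brings a reaction energy of -50.1 kcal/mol between the separate, relaxed molecules of the two sides, in electronic energy at ωB97X-D/def2-SVP//B3LYP-D3(BJ)/def2-SVP in the gas phase.

Back to the barrier, with the shifts in the same order. I take the basis set now: going from B3LYP-D3(BJ)/def2-SVP to B3LYP-D3(BJ)/def2-TZVP//B3LYP-D3(BJ)/def2-SVP, in electronic energy in the gas phase, raises the barrier, counted from the separated molecules, by 3.9 kcal/mol. I close with the other functional: going from B3LYP-D3(BJ)/def2-SVP to ωB97X-D/def2-SVP//B3LYP-D3(BJ)/def2-SVP, in electronic energy in the gas phase, raises the barrier, counted from the separated molecules, by 3.9 kcal/mol. Outside that comparison, for steps of this kind the more reliable ωB97M-V/def2-TZVP puts the reaction energy about 10 kcal/mol lower than B3LYP-D3(BJ)/def2-TZVP does, which would make it about -43 kcal/mol for this step. ωB97M-V/def2-TZVP also gives this step a barrier of 15.1 kcal/mol.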